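Which groups sit at the reacting atoms of `[CH2:4]=[O+:3][O-:7].C[C:2](C)=[CH:8]C=O>>C[C:2]1(C)[O:7][O:3][CH2:4][C@@H:8]1C=O`? On one partner, C2 carries two methyl groups, and its neighbour C8 carries one hydrogen and a formyl group. On the other, C4 is a methylene end bonded to O3, which bears a formal positive charge, and O3 is bonded to O7, which bears a formal negative charge.

The step drawn here, read from left to right, is a 1,3-dipolar cycloaddition of a carbonyl oxide to an alkene.

What is each molecule? The left side holds the carbonyl oxide `[CH2:4]=[O+:3][O-:7]` and the alkene `C[C:2](C)=[CH:8]C=O`, which has a formyl group on its double bond. The right side holds one molecule, `C[C:2]1(C)[O:7][O:3][CH2:4][C@@H:8]1C=O`, with a five-membered ring of C2, O7, O3, C4 and C8, and it carries no formal charge.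

Which bonds are new, and which are gone? C4-C8 forms, and O7-C2 forms. C4-O3 drops to a single bond, and C8-C2 drops to a single bond. No pair of bonded atoms comes apart.

All energies are electronic energies in the gas phase; the two levels differ in how the energy is computed, not in the structures: the geometries are those of B3LYP-D3(BJ)/def2-SVP; each reaction energy is taken between the separate, relaxed molecules of the two sides.

At B3LYP-D3(BJ)/def2-SVP this step's reaction energy is -63.8 kcal/mol; at ωB97M-V/def2-TZVP it is -69.8 kcal/mol, a shift of -6.0 kcal/mol.

Among the 241 steps counted for this class, the median shift is -4.2 kcal/mol, with eight of ten between -5.1 kcal/mol and -3.0 kcal/mol; among those counted, this step lies under that span.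

Given a further step of the class, its reaction energy at B3LYP-D3(BJ)/def2-SVP less 4.2 kcal/mol stands for the one at ωB97M-V/def2-TZVP, allowing 1.2 kcal/mol, as far as that span reaches from the median; the margin tells how well the one level can stand in for the other in this class, not how accurate either is.

Worked on this step, -63.8 kcal/mol less 4.2 kcal/mol makes -68.0 kcal/mol, where ωB97M-V/def2-TZVP gives -69.8 kcal/mol, 1.8 kcal/mol away, outside the margin.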